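`c1c[cH:6][c:4](-[c:2]2[c:5]([C:3]#N)c(nc3[c:7]2c([CH3:10])nn3-c2ccccc2)-c2ccc(cc2)CC)[c:1]([F:8])c1`

The part that moves is the bond C2-C4. It sits in this molecule: `c1c[cH:6][c:4](-[c:2]2[c:5]([C:3]#N)c(nc3[c:7]2c([CH3:10])nn3-c2ccccc2)-c2ccc(cc2)CC)[c:1]([F:8])c1`. The step is a turn around the bond that joins two aromatic rings, through the plane. I trace the drawing first. C2 belongs to the pyridine ring, and that ring is fused to a five-membered ring. C4 belongs to the fluorophenyl ring. The five-membered ring carries a phenyl group on a nitrogen and a methyl group on the carbon beside C7, and H10 sits on that methyl group. The pyridine ring also carries an ethylphenyl group on the carbon beside C5. Both energies and geometries come from a neural network potential, OrbMol v2. I go back to the drawing and name the neighbours. Around C2-C4, C5 bears a cyano group, C7 belongs to a fused ring, C6 bears a hydrogen and C1 bears a fluorine. Which atoms meet in the passage I follow? At the saddle point C7 faces C6 and C5 faces C1. A second flat form, C7 beside C1, was left out.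

The forecaster saw a fully substituted pyridine carbon joined to a fluorophenyl ring and treated the pair as a hindered biaryl. In the flat form, the forecaster pictured the fluorine pressing on the cyano carbon C3 while H6 ran into the methyl group, and judged this the gentler passage, since the alternative drove fluorine into the methyl. The contact between H6 and the methyl looked like the main source of strain, though the five-membered ring splayed the methyl outward and eased it somewhat. The fluorine and the cyano group were both slim, yet the forecaster thought their electron-rich regions still repelled each other at that distance. The forecaster then allowed for relief, with the cyano group bending away, the bond C2-C4 splaying, the methyl tilting and the rings buckling, and settled on a moderate barrier. For the start, the forecaster judged conjugation too weak against the crowding on both sides, and placed the rings far from coplanar but short of perpendicular, as the hydrogen side allowed some tilt.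

Now I open the calculation. The potential was fitted to ωB97M-V in def2-TZVPD. What does the twist do along the path? The twist of one ring against the other moves from about 65° through 5° in the transition structure to about 70°. The guess for the twist at the start, 70°, lay about 5° too wide. I check the ring atoms next. The torsion C7-C2-C4-C1 measures -176° in the transition state. Which contacts tighten in the passage? At the transition state, where C7 meets C6, H10···H6 is down to 2.00 Å. Where C5 passes C1, the nearest approach is C3···F8 at 2.44 Å. Does the framework around the axis give way? C2-C4 moves from 1.48 Å in the form it leaves to 1.49 Å at the transition state and to 1.48 Å in the form it reaches. The angle C5-C2-C4 reads 125° at the transition state, against 122° in the form it leaves and 122° in the form it reaches. How much does the passage cost? Gas-phase electronic energy is meant, counted from the starting form, except where stated. I get a 24.0 kcal/mol barrier in electronic energy. The barrier rests on one initial conformer. I set that beside the forecast. The guess for the barrier in electronic energy, 17.0 kcal/mol, came out 7.0 kcal/mol too low. Then I add the thermal terms, and the sum gives a barrier of 25.6 kcal/mol in free energy at 298 K, low modes after Grimme. Do the two ends of the path differ? End minus start is 0.2 kcal/mol in electronic energy, too little to call one the lower. In free energy at 298 K, the end minus the start is 0.1 kcal/mol.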